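Let us stand at the reactant end of the path, where every bond is still as drawn, and look at `C=[CH:1][C:3](N)(OC)[N:6]=[C:7]=O`. You see a central carbon, C3, that carries four groups: a vinyl group attached through C1, an amino group, a methoxy group, and an isocyanate group attached through N6. Next to N6 comes the isocyanate carbon C7, and C7 carries the oxygen.

Now look at where the path ends, `C=[CH:1][C:7](=O)/[N:6]=[C:3](\N)OC`. What is different? The vinyl group has left C3 and sits on C7. Written out, `C=[CH:1][C:3](N)(OC)[N:6]=[C:7]=O>>C=[CH:1][C:7](=O)/[N:6]=[C:3](\N)OC`. So C7-C1 forms and C3-C1 breaks. The drawing also shows that C3-N6 rises to a double bond and that C7-N6 drops to a single bond. Which atoms are involved? C1, C3, N6 and C7, and at the transition state the reacting atoms form a ring of four atoms.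

That leaves you with some questions. How high is the barrier for moving a vinyl group across such a ring? Where on the path does the transition state lie? And what do the two bonds to C1 look like at chosen points on the way?

You need two conventions before any number comes in. For the bonds, bond orders are Wiberg bond orders in the IAO basis. For the energies, what follows is electronic energy at B3LYP-D3(BJ)/def2-SVP in the gas phase wherever nothing else is named, with each barrier counted from the minimum at the reactant end of the path.

Start walking. Keep your eye on C1 and on its two partners, the carbon it is attached to and the carbon it is heading for. How long are the two contacts at an opening point of the stretch? In the calculation, 24% into the stretch of the path in which the bonds change, the electronic energy at B3LYP-D3(BJ)/def2-SVP in the gas phase stands at 41.2 kcal/mol above the minimum at the reactant end of the path; C7-C1 is 2.07 Å long (bond order 0.18), C3-C1 is 1.82 Å long (0.72).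

Where is the top? According to the computed path, the transition state lies at 44% of the stretch of the path in which the bonds change. Is that a special position? Judged by how far the bond changes have come, the transition state is central. Does the path pause anywhere on the way across? Here the calculation is plain: the path runs in one stage.

Now step just past the top and look at C1 again, with the same two distances and the same two bond orders in view. There, 48% into the stretch of the path in which the bonds change, the electronic energy at B3LYP-D3(BJ)/def2-SVP in the gas phase stands at 50.3 kcal/mol above the minimum at the reactant end of the path; C7-C1 is 1.89 Å long (bond order 0.50), C3-C1 is 2.02 Å long (0.34).

You may also ask at which point each of these two bonds reaches the middle of its own change. For the new bond, C7-C1 is half changed at 49% of the stretch of the path in which the bonds change. For the old one, C3-C1 is half changed at 40% of that stretch.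

That leaves the height of the climb. The path itself has a 51.0 kcal/mol barrier in electronic energy above the minimum at the reactant end of the path at B3LYP-D3(BJ)/def2-SVP in the gas phase. What does a second method say on the same geometries? It yields a 53.3 kcal/mol barrier in electronic energy above the minimum at the reactant end of the path at ωB97M-V/def2-TZVP//B3LYP-D3(BJ)/def2-SVP in the gas phase.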